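The forecaster had the structures of the two molecules and of the product, and it was told which bonds change. It could see no number of the calculation: no energy, no length, no bond order, no charge. The reaction as drawn is `C[CH:4]=[N+:1]=[N-:3].CS[C:8](C)=[CH2:7]>>CS[C@@:8]1(C)[C@@H:4](C)[N:1]=[N:3][CH2:7]1`.

As drawn, from left to right, this step is a 1,3-dipolar cycloaddition of a diazo compound to an alkene.

What do the drawings alone say? Partner A is `C[CH:4]=[N+:1]=[N-:3]`, which bears N1, N3 and C4, and partner B is `[CH2:7]=[C:8](C)SC`, which bears C7 and C8. C4 carries a methyl group and a hydrogen. C8 carries a methyl group and a methylthio group, and C7 is the unsubstituted end of the double bond. Two bonds form, C4-C8 and N3-C7. C4-N1 drops to a single bond and C8-C7 drops to a single bond. In the product, C4, N1, N3, C7 and C8 make up a five-membered ring.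

How high would the climb be? The forecaster reasoned that partner A would be only a modestly polarized dipole. The forecaster argued that partner B would be a neutral alkene and no activated acceptor. It reasoned that the methyl group on C4 and the two groups on C8 should raise the barrier further. From this reasoning the forecaster guessed a single figure for the climb above the complex of the two partners.

Which forming bond should be shorter at the saddle point? The forecaster reasoned that the methylthio and methyl groups on C8 should make partner B electron-rich and put the largest coefficient of its occupied frontier orbital on C7. N3-C7 was expected to be appreciably more advanced, since that bond would form at the terminal carbon with the largest coefficient. C4-C8 would be the harder approach, with C4 bearing a methyl group and C8 becoming a quaternary centre. The forecaster pictured each bond at a length of its own and expected C4-C8 to be the longer.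

And the look of the saddle point as a whole? The forecaster pictured both forming bonds as still stretched and the two carbons of partner B as only partly pyramidalized. It concluded that the transition state would be central.

Now the calculation, and with it the lengths of the two new bonds. The optimised structure has C4-C8 measuring 2.29 Å at the transition state. The forecast of 2.45 Å for C4-C8 was 0.16 Å too long. Its partner in the ring closure stands at N3-C7 measuring 2.21 Å. The forecast of 2.15 Å for N3-C7 was 0.06 Å too short, which counts as a hit. The finished ring then has C4-C8 measuring 1.56 Å at the product end of the path and N3-C7 measuring 1.48 Å.

How far have the bonds come at the saddle point? The charges are IAO charges and the bond orders are of Wiberg's kind, in the IAO basis, at B3LYP-D3(BJ)/def2-SVP. The path has a single stage, and along the path C4-C8 and N3-C7 change together. The bond order of C4-C8 at the transition state, 0.34, and that of N3-C7, 0.34, are about the same. The bonds already present in the partners carry a bond order of 1.28 for C4-N1 at the transition state, a bond order of 1.55 for C8-C7 and a bond order of 2.26 for N1-N3. C4-C8 stands at 35% of its change in bond order, and N3-C7 stands at 34% of its change in bond order. At the transition state, C4-C8 and N3-C7 are about equally far along. They are thus more evenly advanced than in the forecast, which put N3-C7 appreciably ahead. The blind forecast that the transition state would be central does not hold: the saddle point is early.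

Which way does charge move between the partners? Partner A has given up 0.11 e of charge at the transition state, and partner B has taken up 0.11 e of charge at the transition state. Along the path partner A shows -0.24 e on C4 at the reactant end of the path, then -0.12 e on C4 at the transition state. At its other reacting end it shows -0.18 e on N3 at the reactant end of the path, then -0.09 e on N3 at the transition state. Partner B shows -0.07 e on C8 at the reactant end of the path, then -0.11 e on C8 at the transition state. At its methylene end it shows -0.33 e on C7 at the reactant end of the path, then -0.31 e on C7 at the transition state. The frontier orbitals of the two partners come next. The gap from the HOMO of partner A to the LUMO of partner B at B3LYP-D3(BJ)/def2-SVP, 5.8 eV, is larger than the gap from the HOMO of partner B to the LUMO of partner A at B3LYP-D3(BJ)/def2-SVP, 4.6 eV.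

What remains is the energy of the step. Unless the sentence names something else, read every energy as electronic energy at ωB97M-V/def2-TZVP on geometries from B3LYP-D3(BJ)/def2-SVP in the gas phase and every barrier as measured from the complex of the two partners. Over the whole step the calculation finds a reaction energy of -33.7 kcal/mol in electronic energy between the minima at the two ends of the path at ωB97M-V/def2-TZVP//B3LYP-D3(BJ)/def2-SVP in the gas phase.

How high is the climb on the way to the ring? Level after level on the same structures (the saddle point and the minima on both sides, from B3LYP-D3(BJ)/def2-SVP), the barrier in electronic energy above the complex of the two partners in the gas phase reads 18.3 kcal/mol at B3LYP-D3(BJ)/def2-SVP, 16.6 kcal/mol at B3LYP-D3(BJ)/6-31G(d), 18.8 kcal/mol at M06-2X/6-31G(d), 23.1 kcal/mol at ωB97X-D/def2-TZVP and 20.2 kcal/mol at ωB97M-V/def2-TZVP. The blind forecast of 19.0 kcal/mol for the barrier in electronic energy above the complex of the two partners at ωB97M-V/def2-TZVP//B3LYP-D3(BJ)/def2-SVP in the gas phase was 1.2 kcal/mol too low, which counts as a hit.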